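Student: How high is the barrier in `C[CH:8]=[N+:3]=[N-:2].CC(=O)OC[C:6]1=[CH:1]CCC1>>CC(=O)OC[C@:6]12CCC[C@H:1]1[C@@H:8](C)[N:3]=[N:2]2`, and what does its transition state look like?

Tutor: The first thought of a forecaster who saw only these structures was that the two carbons of the ring double bond would behave differently. Let us read the drawing before following that thought. C6 bears the arm with the ester group and a ring methylene, and C1 bears one hydrogen and a ring methylene. That ring has five carbons. In the other molecule, C8 carries a methyl group and a hydrogen, N3 is the central nitrogen with the formal positive charge, and N2 is the terminal nitrogen with the formal negative charge. Two bonds form, C8-C1 and N2-C6, and the product holds a new five-membered ring. C1-C6 drops to a single bond, and C8-N3 drops to a single bond as well.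

The step drawn here, read from left to right, is a 1,3-dipolar cycloaddition of a diazo compound to an alkene. Partner A is `C[CH:8]=[N+:3]=[N-:2]`, which bears N2, N3 and C8, and partner B is `CC(=O)OC[C:6]1=[CH:1]CCC1`, which bears C1 and C6.

Now back to what the forecaster reasoned. The forecaster reasoned that C6 would be the harder carbon to reach because it would carry both the ring and the arm. It judged that C1 would be the more open end because only a hydrogen stood there. The forecaster thought that C8 would be the nucleophilic end of partner A and would reach for C1. It argued that N2 would be the weaker nucleophile and that its bond to C6 would trail. The forecaster concluded that C8-C1 would be the shorter contact at the transition state and that N2-C6 would stay stretched.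

The forecaster assumed that the ester group would exert only a weak pull from its place one carbon away from C6. It reasoned that the substituents at C6 and the methyl group on C8 should raise the barrier. The forecaster reasoned that the step should release much energy because two sigma bonds would form at the expense of one pi bond in each partner. It concluded that the transition state should come early along the path, with both forming bonds still long.

The calculation now takes over. Along the path the bonds change in one stage. The transition state has a single imaginary frequency of 429i cm-1. C8-C1 makes up 65% of the stretching of the two forming bonds in the imaginary mode, and N2-C6 makes up 35% of the stretching of the two forming bonds in the imaginary mode.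

For the forming carbon-carbon bond, the structures show a C8-C1 distance of 1.55 Å at the product end of the path and a C8-C1 distance of 2.28 Å at the transition state. The forecast of 2.25 Å for C8-C1 is 0.03 Å shorter than the calculated value and counts as a hit. The forming nitrogen-carbon bond shows an N2-C6 distance of 1.50 Å at the product end of the path and an N2-C6 distance of 2.33 Å at the transition state. The forecast of 2.50 Å for N2-C6 is 0.17 Å longer than the calculated value.

How far have the bonds come, then? By bond order is meant the Wiberg bond order in the IAO basis, by charge the IAO charge, at B3LYP-D3(BJ)/def2-SVP. The old bonds stand at a C8-N3 bond order of 1.29 at the transition state, a C1-C6 bond order of 1.53 and an N3-N2 bond order of 2.27. The two new bonds stand at a C8-C1 bond order of 0.33 and an N2-C6 bond order of 0.25. The step has reached a synchronicity of 0.88 at the transition state. C8-C1 has covered 33% of the way to its product bond order at the transition state, and N2-C6 has covered 26% of the way to its product bond order. The two forming bonds have made 30% of their change in bond order on average. The blind forecast that the transition state would be early holds: the transition state is early.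

Charge and orbitals come next. Across the pair, partner A has given up 0.08 e of charge at the transition state, and partner B has taken up 0.08 e of charge at the transition state. For the frontier orbitals, the gap from the HOMO of partner A to the LUMO of partner B at B3LYP-D3(BJ)/def2-SVP, 5.8 eV, is larger than the gap from the HOMO of partner B to the LUMO of partner A at B3LYP-D3(BJ)/def2-SVP, 5.4 eV.

That leaves the height you asked about. Unless something else is named, barriers are counted from the separated molecules and given in electronic energy, in the gas phase, at ωB97M-V/def2-TZVP//B3LYP-D3(BJ)/def2-SVP. The computed step comes with a reaction energy of -43.7 kcal/mol between the separate, relaxed molecules of the two sides, in electronic energy at ωB97M-V/def2-TZVP//B3LYP-D3(BJ)/def2-SVP in the gas phase. On the way there the molecules face a barrier that comes to 12.5 kcal/mol above the separated molecules, in electronic energy at ωB97M-V/def2-TZVP//B3LYP-D3(BJ)/def2-SVP in the gas phase. The blind forecast of 15.0 kcal/mol for the barrier in electronic energy above the separated molecules at ωB97M-V/def2-TZVP//B3LYP-D3(BJ)/def2-SVP in the gas phase lies 2.5 kcal/mol over the calculated value.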